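Which bonds have to be made and broken in `C[Si](C)(C)CO[C:6]([N:1](C)[SiH3:5])=[O:4]>>C[Si](C)(C)CO/[C:6](=[N:1]\C)[O:4][SiH3:5]`, and what can be said about the barrier of this step?

Si5-O4 is the bond to be made, and Si5-N1 is the bond to be broken. As drawn, from left to right, this step is a 1,3-shift of a silyl group from nitrogen to oxygen.

Start with the reactant, a carbamate. C6 has three neighbours: N1, O4 and an unlabelled oxygen. O4 is the carbonyl oxygen, joined to C6 by a double bond and bearing nothing else. The unlabelled oxygen links C6 to a methylene carbon, and that carbon carries a silicon with three methyl groups, which makes the whole substituent on this oxygen a trimethylsilylmethyl group. N1 has three single bonds: one to C6, one to a methyl carbon and one to Si5. Beside N1, Si5 bears three hydrogens and nothing else. N1, C6 and O4 make a chain of three atoms, and in the reactant Si5 stands on the nitrogen end of that chain. Neither molecule carries a formal charge, and neither holds a ring.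

In the product, Si5 stands on the oxygen end of the chain, still with its three hydrogens, and Si5-O4 is the new bond. N1-C6 rises to a double bond and C6-O4 drops to a single bond. N1 now bears only C6 and its methyl group, while O4 bears C6 and Si5. The trimethylsilylmethyl group and the oxygen that holds it take part in none of these bond changes.

Electronic energies in the gas phase, barriers from the reactant at its lowest located minimum; both levels on geometries from B3LYP-D3(BJ)/def2-SVP. This step's barrier is 19.1 kcal/mol at B3LYP/def2-SVP and 19.7 kcal/mol at B3LYP-D3(BJ)/def2-SVP: it moves by +0.6 kcal/mol. Of its class 77 steps are computed alike: for them that move has a median of +1.0 kcal/mol, and eight of ten lie between +0.5 kcal/mol and +1.5 kcal/mol: this step lies inside that span. A next step of this class computed alike: its barrier at B3LYP/def2-SVP plus the class's median, give or take 0.5 kcal/mol, is what to expect at B3LYP-D3(BJ)/def2-SVP: it held in eight of ten or more of these steps. On this step itself 19.1 kcal/mol with the median added gives 20.1 kcal/mol, 0.4 kcal/mol from the 19.7 kcal/mol at B3LYP-D3(BJ)/def2-SVP: within that allowance.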